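Look at the groups in `C[C@H:3]1[C:4](=O)[CH:2]=[C:9]1CC#N>>C/[CH:3]=[C:9](/CC#N)[CH:2]=[C:4]=O`: C3 carries a methyl group and a hydrogen and is a stereocentre, C9 carries a cyanomethyl group, C2 carries a hydrogen, and C4 carries the carbonyl oxygen. The step drawn here, read from left to right, is an electrocyclic ring opening of a cyclobutenone to a vinylketene. What is the molecule on the left? It is a four-membered ring with a ketone and one carbon-carbon double bond in the ring. And on the right? You have an open chain that ends in a ketene, with the oxygen still on C4. Which bond is gone? C4-C3 breaks, and that opens the ring. What happens to the others? C3-C9 rises to a double bond, C4-C2 rises to a double bond, and C2-C9 drops to a single bond. C3 is a stereocentre no longer, and the product is drawn with the methyl group trans to the cyanomethyl group across C3-C9. All energies are electronic energies in the gas phase; one set of geometries, optimised at B3LYP-D3(BJ)/def2-SVP, serves both levels; each reaction energy is taken between the reactant and the product, each at its lowest located minimum. For this step the calculation gives a reaction energy of -4.4 kcal/mol at M06-2X/def2-TZVP and of -1.6 kcal/mol at ωB97M-V/def2-TZVP; the shift is +2.8 kcal/mol. In this class, with 919 steps counted, the shift has its median at +2.5 kcal/mol; +2.0 kcal/mol to +3.1 kcal/mol holds eight of ten; this step is among those counted and lies inside that span. As to a further step of the class, the estimate of the reaction energy at ωB97M-V/def2-TZVP is the value at M06-2X/def2-TZVP plus 2.5 kcal/mol, give or take 0.6 kcal/mol (how far that span reaches from its median); the margin is on the shift between the two levels alone, not on how accurate either level is. Applied to this step, the rule turns -4.4 kcal/mol into -1.9 kcal/mol (plus 2.5 kcal/mol); the calculation at ωB97M-V/def2-TZVP has -1.6 kcal/mol; the two values lie 0.3 kcal/mol apart, inside the margin.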